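`C[N:7]=[N+:3]=[N-:2].c1coc([C:9]#[CH:4])n1`

Five atoms make up the ring in which the bonds change: N7, N3 and N2 from the azide, C9 and C4 from the alkyne. Here is the reaction as drawn: `C[N:7]=[N+:3]=[N-:2].c1coc([C:9]#[CH:4])n1>>C[n:7]1[n:3][n:2][c:9](-c2ncco2)[cH:4]1`. As drawn, from left to right, this step is a 1,3-dipolar cycloaddition of an azide to an alkyne.

The azide is a chain of three nitrogens. N7 carries the methyl group, N3 sits in the middle with the formal plus charge, and N2 stands at the end of the chain with the formal minus charge. The alkyne has a drawn triple bond between C9 and C4. C4 carries a hydrogen, and C9 carries the oxazole ring, bonded through the carbon between that ring's oxygen and nitrogen. Two new bonds close the ring: N7-C4 and N2-C9. In the product as drawn, the methyl group stays on N7, the oxazole ring stays on C9 and the hydrogen stays on C4. C4 stands between N7 and C9 in the new ring, and N3 and N2 carry no group. N7-N3, N3-N2 and C4-C9 stay as links of that ring. The oxazole ring is drawn alike on both sides of the arrow. A chemist reading the drawing can name the atoms that join, and two things stay open: where the transition state sits on the path and how high it stands.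

For the numbers, here the level is B3LYP-D3(BJ)/def2-SVP in the gas phase, energies are told in electronic energy and a barrier is measured from the complex of the two partners, save where something else is named. By bond order is meant the Wiberg bond order in the IAO basis, by charge the IAO charge.

The two pairs to watch are N7 with C4 and N2 with C9. At 2% of the stretch of the path in which the bonds change, the electronic energy at B3LYP-D3(BJ)/def2-SVP in the gas phase is 14.3 kcal/mol above the complex of the two partners, with N7-C4 at 2.42 Å (bond order 0.09), N2-C9 at 2.62 Å (0.06).

Where does the transition state lie? The transition state lies at 30% of the stretch of the path in which the bonds change. The two forming bonds have made 21% of their change in bond order at the transition state, on average: by that measure (under 40% early, over 60% late) it is early; where it lies on the way, in per cent of the stretch, is another measure.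

How high does it stand? The climb comes out in the calculation as a barrier of 20.2 kcal/mol above the complex of the two partners, in electronic energy at B3LYP-D3(BJ)/def2-SVP in the gas phase. Beside it stands a barrier of 22.9 kcal/mol above the complex of the two partners, in electronic energy at ωB97M-V/def2-TZVP//B3LYP-D3(BJ)/def2-SVP in the gas phase. The path runs in one stage.

Now back to N7 with C4 and N2 with C9. At 49% of the stretch of the path in which the bonds change, the electronic energy at B3LYP-D3(BJ)/def2-SVP in the gas phase is 13.3 kcal/mol above the complex of the two partners, with N7-C4 at 1.90 Å (bond order 0.60), N2-C9 at 2.07 Å (0.53). From the point at 49% of that stretch the energy has 85.0 kcal/mol yet to fall to the minimum at the product end of the path. The calculation gives a -71.7 kcal/mol reaction energy between the minima at the two ends of the path, in electronic energy at B3LYP-D3(BJ)/def2-SVP in the gas phase.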